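The reaction as drawn is `C/[CH:1]=[N+:2](/C)[O-:8].C/[N:4]=[CH:6]/CC(F)F>>C[C@H:1]1[N:2](C)[O:8][N:4](C)[C@H:6]1CC(F)F`: on the left, C1 bears a methyl group and one hydrogen, N2 bears a methyl group and O8, and in the partner N4 bears a methyl group while C6 bears one hydrogen and a methylene group that ends in a difluoromethyl group. As drawn, from left to right, this step is a 1,3-dipolar cycloaddition of a nitrone to an imine. This way round is one of two ways in which these two partners could add; calculation alone does not settle which way such partners take in an experiment. The nitrone is an open chain of C1, N2 and O8, with a double bond between C1 and N2, a formal positive charge on N2 and a formal negative charge on O8. The imine has its double bond between C6 and N4 and carries no formal charge. The product `C[C@@H:1]1[C@H:6](CC(F)F)[N:4](C)[O:8][N:2]1C` is one neutral molecule built on a ring of five atoms, in the order C1, N2, O8, N4, C6. Two bonds form: C1-C6 joins the two carbons, and O8-N4 joins the nitrone oxygen to the imine nitrogen. No link between atoms is gone from the drawing; C1-N2 drops to a single bond, and C6-N4 drops to a single bond. The formal charges on N2 and O8 are gone on the product side. C1 and C6 are stereocentres in the product, each with its configuration drawn. The two levels differ in how the energy is computed, not in the structures: the geometries are those of B3LYP-D3(BJ)/def2-SVP; the energies are electronic, in the gas phase; reaction energies are differences between the separate, relaxed molecules of the two sides. At B3LYP-D3(BJ)/def2-SVP this step's reaction energy is 5.4 kcal/mol; at ωB97M-V/def2-TZVP it is 3.1 kcal/mol, a shift of -2.3 kcal/mol. Over 73 counted steps of this class, the median shift is -2.9 kcal/mol and eight of ten fall between -5.4 kcal/mol and -1.5 kcal/mol; not among those counted, this step lies inside that span. For a further step in this class, take 2.9 kcal/mol off the value at B3LYP-D3(BJ)/def2-SVP, and the result estimates that step's reaction energy at ωB97M-V/def2-TZVP; 2.5 kcal/mol is the margin, as far as that span reaches from the median; what the margin covers is the shift's spread among the counted steps, not the error of either level. Worked on this step, 5.4 kcal/mol less 2.9 kcal/mol makes 2.5 kcal/mol; at ωB97M-V/def2-TZVP the calculation gives 3.1 kcal/mol, a gap of 0.6 kcal/mol, inside the margin.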